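Notes to self on `COC/[CH:9]=[CH:3]/[CH:2]=[CH2:1].N#C/[CH:5]=[CH:7]\C#N>>COC[C@@H:9]1[CH:3]=[CH:2][CH2:1][C@H:5](C#N)[C@@H:7]1C#N`. Reading off the drawing: the diene `[CH2:1]=[CH:2]/[CH:3]=[CH:9]/COC` carries a methoxymethyl group on C9, while its other end, C1, is a plain methylene end. C2 and C3 in between bear only hydrogen. The alkene `N#C/[CH:5]=[CH:7]\C#N` has one cyano group on C5 and one on C7, both on the same side of the double bond as drawn.

What has to happen: C1-C5 forms and C9-C7 forms, and a six-membered carbocycle is drawn in the product `COC[C@@H:9]1[CH:3]=[CH:2][CH2:1][C@H:5](C#N)[C@@H:7]1C#N`. C1-C2 drops to a single bond, C3-C9 drops to a single bond, C5-C7 drops to a single bond, and C2-C3 rises to a double bond. At the saddle point the reacting atoms form a ring of six atoms, and its shape is endo.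

Questions to keep in mind. How high is the barrier at the level where the geometries were optimised? What do the other levels give as single points on those same structures? How far does each differ from the geometry's own level?

Convention before any energy: the level is B3LYP-D3(BJ)/def2-SVP in the gas phase and the energies are given in electronic energy, unless something else is named; a barrier is counted from the separated molecules.

The barriers, all in one go: with the saddle point and the minima on both sides kept as optimised at B3LYP-D3(BJ)/def2-SVP, the barrier in electronic energy above the separated molecules in the gas phase comes to 7.2 kcal/mol at B3LYP-D3(BJ)/def2-SVP, 18.6 kcal/mol at B3LYP/6-31G(d), 9.9 kcal/mol at M06-2X/6-311+G(d,p), 8.8 kcal/mol at M06-2X/6-31G(d) and 11.0 kcal/mol at ωB97X-D/def2-SVP.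

Reaction energies next, one level per line of thought. The geometry's own level yields a reaction energy of -46.5 kcal/mol in electronic energy between the separate, relaxed molecules of the two sides at B3LYP-D3(BJ)/def2-SVP in the gas phase. Next stands a reaction energy of -36.2 kcal/mol in electronic energy between the separate, relaxed molecules of the two sides at B3LYP/6-31G(d)//B3LYP-D3(BJ)/def2-SVP in the gas phase. Then comes a reaction energy of -54.0 kcal/mol in electronic energy between the separate, relaxed molecules of the two sides at M06-2X/6-31G(d)//B3LYP-D3(BJ)/def2-SVP in the gas phase. With the other basis set I note a reaction energy of -51.4 kcal/mol in electronic energy between the separate, relaxed molecules of the two sides at M06-2X/6-311+G(d,p)//B3LYP-D3(BJ)/def2-SVP in the gas phase. The remaining entry is a reaction energy of -55.6 kcal/mol in electronic energy between the separate, relaxed molecules of the two sides at ωB97X-D/def2-SVP//B3LYP-D3(BJ)/def2-SVP in the gas phase.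

Now the shifts of the barrier against the geometry's own level, same order of levels. In electronic energy in the gas phase, the change from B3LYP-D3(BJ)/def2-SVP to B3LYP/6-31G(d)//B3LYP-D3(BJ)/def2-SVP raises the barrier, counted from the separated molecules, by 11.4 kcal/mol. In electronic energy in the gas phase, the change from B3LYP-D3(BJ)/def2-SVP to M06-2X/6-31G(d)//B3LYP-D3(BJ)/def2-SVP raises the barrier, counted from the separated molecules, by 1.6 kcal/mol. In electronic energy in the gas phase, the change from B3LYP-D3(BJ)/def2-SVP to M06-2X/6-311+G(d,p)//B3LYP-D3(BJ)/def2-SVP raises the barrier, counted from the separated molecules, by 2.7 kcal/mol. In electronic energy in the gas phase, the change from B3LYP-D3(BJ)/def2-SVP to ωB97X-D/def2-SVP//B3LYP-D3(BJ)/def2-SVP raises the barrier, counted from the separated molecules, by 3.8 kcal/mol.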